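Which bonds have to be made and broken in `CCC[C:5](CCC)=[O+:1][O-:6].C[OH:9]>>CCC[C:5](CCC)([O:1][OH:6])[O:9]C`? C5-O9 forms, O6-H9 forms and O9-H9 breaks. That makes two bonds formed and one broken, and you can check all three by following the labels from left to right. The step drawn here, read from left to right, is a gas-phase addition of the O-H bond of a single water or alcohol molecule across a carbonyl oxide.

Now take the molecules one at a time. What is the left-hand molecule? Read `CCC[C:5](CCC)=[O+:1][O-:6]` outward from its central carbon. C5 carries two propyl chains and a double bond to O1, and it bears no hydrogen. O1 carries a formal positive charge and is joined to O6, the end oxygen, which carries a formal negative charge. So you have three atoms in a row, C5, O1 and O6, with the two chains on the carbon end. Are those chains different? No: as drawn, both are unbranched and three carbons long, and each reaches C5 through a methylene group.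

And the right-hand molecule? `C[OH:9]` is methanol. O9 bears a methyl group and H9, and nothing else.

What do you find on the other side of the arrow? In `CCC[C:5](CCC)([O:1][OH:6])[O:9]C`, C5 has four single bonds: two to the propyl chains, one to O1 and one to O9. C5-O1 drops to a single bond. O9 now stands between C5 and the methyl group, which gives C5 a methoxy group. The former H9 now stands on O6, so O1 and O6 make up a hydroperoxy group on C5. The formal charges on O1 and O6 are gone, and the product is drawn neutral.

Count the neighbours atom by atom, as you should with any drawn step. C5 goes from three neighbours to four. O6 goes from one neighbour to two, O1 and H9. O9 keeps two neighbours, with C5 in the place of H9. O1 also keeps two neighbours, C5 and O6. The four atoms at the forming and breaking bonds are C5, O9, H9 and O6, and O1 links C5 to O6. The propyl chains and the methyl group are drawn unchanged on both sides of the arrow.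

Energies are electronic, at B3LYP-D3(BJ)/def2-SVP in the gas phase, counted from the complex of the two partners; how far a bond has come means the share made of its change in Wiberg bond order between the path's two ends. 7.8 kcal/mol is the barrier, -27.0 kcal/mol the reaction energy. At the saddle point C5-O9 measures 2.05 Å (bond order 0.31), O6-H9 measures 1.41 Å (bond order 0.31) and O9-H9 measures 1.10 Å (bond order 0.57). There the three forming and breaking bonds have come 27% of their way on the mean; in its class, 79 steps computed alike, the median is 27% and eight of ten lie between 20% and 32%: this step lies inside that span. Halved at the median of their reaction energies, -31.0 kcal/mol, these steps show a median of 23% at the saddle points of the more downhill half and of 29% in the other half: in this class the bonds have come less far at the saddle points of the more downhill steps; this step is of the less downhill half. Three classes, computed alike and ordered by their median reaction energies, each with that median and, behind it, the median of how far the bonds have come at its saddle points: 44 steps of the kind an uncatalysed four-centre hydrosilylation of a carbonyl group: -36.5 kcal/mol, 42%; this step's own class, 79 steps: -31.0 kcal/mol, 27%; 218 steps of the kind a [1,5]-sigmatropic shift of a silyl group around a cyclopentadiene ring: +1.8 kcal/mol, 51%. Eight of ten or more of the steps of this step's class keep within 7 points of its median; allow for as much on a next step of the class; less far the more downhill that next step is.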